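Two bonds have to break in `C[N:3]1[C:5](=O)[CH2:9][C@@H:2]1c1ccoc1>>C[N:3]=[C:5]=O.c1cc([CH:2]=[CH2:9])co1`: C9-C5 and C2-N3. The step drawn here, read from left to right, is a [2+2] cycloreversion of a beta-lactam to an alkene and an isocyanate. The reactant `C[N:3]1[C:5](=O)[CH2:9][C@@H:2]1c1ccoc1` is a lactam with a four-membered ring. Its ring runs from N3 to the carbonyl carbon C5, on to the methylene carbon C9, then to C2 and back to N3. N3 carries a methyl group. C2 is a stereocentre and carries one hydrogen and a furan ring, attached through a ring carbon that has one carbon between it and the furan oxygen. C9-C5 and C2-N3 share no atom, and breaking both cuts the ring into a C9-C2 unit and an N3-C5 unit. C9-C2 rises to a double bond in the alkene `[CH2:9]=[CH:2]c1ccoc1`, where C9 is a methylene end and C2 has ceased to be a stereocentre. N3-C5 rises to a double bond in the isocyanate `C[N:3]=[C:5]=O`, where C5 bears double bonds to N3 and to oxygen, and N3 bears the methyl group beside its double bond. Barriers from the reactant at its lowest located minimum, in electronic energy, in the gas phase, on geometries optimised at B3LYP-D3(BJ)/def2-SVP. This step's barrier is 46.5 kcal/mol at B3LYP-D3(BJ)/def2-SVP and 42.0 kcal/mol at B3LYP-D3(BJ)/def2-TZVP: it moves by -4.5 kcal/mol. That move has a median of -4.8 kcal/mol in its class (43 steps computed alike) and runs from -5.3 kcal/mol to -4.2 kcal/mol in eight of ten: this step lies inside that span. What carries over to a next step computed alike is the barrier at B3LYP-D3(BJ)/def2-SVP plus the class's median, with an allowance of 0.6 kcal/mol, as an estimate of the barrier at B3LYP-D3(BJ)/def2-TZVP: of the steps counted, eight of ten or more bear that out. This step's own barriers, 46.5 kcal/mol at B3LYP-D3(BJ)/def2-SVP and 42.0 kcal/mol at B3LYP-D3(BJ)/def2-TZVP, differ by 4.5 kcal/mol; adding the median gives 41.7 kcal/mol and leaves 0.3 kcal/mol: within the allowance. The 43 steps counted include this step.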